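Which groups sit on the reacting atoms in `COc1ccc([C:6]2=[CH:4][C:9](=[O:5])[C:10](=[O:2])[N:3]2C)cc1>>COc1ccc(/[C:6]([CH:4]=[C:9]=[O:5])=[N:3]\C)cc1.[C-:10]#[O+:2]`? As drawn, from left to right, this step is a loss of carbon monoxide from a pyrrole-2,3-dione to an imidoylketene.

What does the reactant carry? Its five-membered ring consists of N3, C6, C4, C9 and C10. N3 bears a methyl group and is joined to C6 and C10. C6 bears a para-methoxyphenyl group and is double-bonded to C4, which carries one hydrogen. C9 and C10 are neighbouring carbonyl carbons: C9 holds O5 and is joined to C4, while C10 holds O2 and is joined to N3. The ring therefore has a ketone carbonyl at C9 and an amide carbonyl at C10.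

Which ring bonds are lost? N3-C10 breaks, and C10-C9 breaks. Both of these bonds are at C10, so C10 leaves the ring with O2 attached, and the remaining four ring atoms form an open chain running from N3 through C6 and C4 to C9. The methyl group, the para-methoxyphenyl group and the hydrogen on C4 stay on the atoms that bear them in the reactant.

What does the small product look like? It is carbon monoxide. The C10-O2 bond rises to a triple bond, and the structure as drawn has a negative formal charge on C10 and a positive one on O2.

What is new in the chain? N3-C6 rises to a double bond, C4-C6 drops to a single bond, and C9-C4 rises to a double bond. C9 is now the ketene carbon, doubly bonded to C4 and O5, and C6 is the imidoyl carbon, bearing the para-methoxyphenyl group.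

The geometries come from B3LYP-D3(BJ)/def2-SVP; the barriers, electronic energies in the gas phase, count from the reactant at its lowest located minimum. From M06-2X/def2-TZVP to ωB97M-V/def2-TZVP this step's barrier goes from 43.7 kcal/mol to 43.7 kcal/mol: by 0.0 kcal/mol. In its class, 84 steps computed alike, the same change comes to +0.1 kcal/mol in the median and to between -0.3 kcal/mol and +0.5 kcal/mol in eight of ten: this step lies inside that span. The class's median move, +0.1 kcal/mol, is small: what counts on a next step of this class computed alike is the allowance: the barrier at M06-2X/def2-TZVP with the median added came within 0.4 kcal/mol of the barrier at ωB97M-V/def2-TZVP in eight of ten or more of these steps. Tried on this step: 43.8 kcal/mol expected, 43.7 kcal/mol found at ωB97M-V/def2-TZVP: off by 0.1 kcal/mol, inside the allowance.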